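`Fc1cc(F)cc([C:4]2=[CH:1][CH2:7]O[CH2:8]2)c1`

The question is how high the barrier of the step below lies, and by how much that number differs from level to level.

The five-membered ring holds one oxygen atom, and the two carbons bonded to that oxygen, C7 and C8, are both methylene carbons. H7 sits on C7 and H8 sits on C8. C4 carries the aryl ring with its two fluorine atoms; it is joined to C8 by a single bond and to C1 by a double bond. C1 bears one hydrogen and links C4 to C7. The reaction as drawn is `Fc1cc(F)cc([C:4]2=[CH:1][CH2:7]O[CH2:8]2)c1>>Fc1cc(F)cc(-[c:4]2[cH:1][cH:7]o[cH:8]2)c1.[H][H]`. The step drawn here, read from left to right, is a loss of dihydrogen from a five-membered ring (a 1,4-elimination across the ring).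

Reading the two sides, H7-H8 forms, H7-C7 breaks and C8-H8 breaks. C7-C1 rises to a double bond, C4-C8 rises to a double bond, and C1-C4 drops to a single bond. The aryl ring stays on C4, the oxygen stays in the ring, and one molecule of dihydrogen leaves.

The drawings say nothing about the energy of the saddle point between these two sides. The saddle point and the minima on both sides were optimised at B3LYP-D3(BJ)/def2-SVP, and every other level named here is a single point on those geometries. How high is the barrier at that level, and what does each other level do to it?

In what follows, unless something else is named, an energy here is an electronic energy at B3LYP-D3(BJ)/def2-SVP in the gas phase, and a barrier is counted from the reactant at its lowest located minimum. The shifts come ahead of the barriers, one level at a time. What does the dispersion term do at the geometry's own level? At B3LYP-D3(BJ)/def2-SVP, in electronic energy, the D3(BJ) dispersion term lowers the barrier, counted from the reactant at its lowest located minimum, by 1.2 kcal/mol. What does a second basis set do? Going from B3LYP-D3(BJ)/def2-SVP to B3LYP/6-31G(d)//B3LYP-D3(BJ)/def2-SVP, in electronic energy in the gas phase, raises the barrier, counted from the reactant at its lowest located minimum, by 4.5 kcal/mol (this shift includes the effect of dropping the dispersion correction). And what do the remaining levels do, each with a functional of its own? Next, going from B3LYP-D3(BJ)/def2-SVP to ωB97X-D/def2-SVP//B3LYP-D3(BJ)/def2-SVP, in electronic energy in the gas phase, raises the barrier, counted from the reactant at its lowest located minimum, by 3.1 kcal/mol. Then, going from B3LYP-D3(BJ)/def2-SVP to M06-2X/6-311+G(d,p)//B3LYP-D3(BJ)/def2-SVP, in electronic energy in the gas phase, raises the barrier, counted from the reactant at its lowest located minimum, by 4.3 kcal/mol. And for the remaining level, going from B3LYP-D3(BJ)/def2-SVP to PBE0-D3(BJ)/def2-TZVP//B3LYP-D3(BJ)/def2-SVP, in electronic energy in the gas phase, moves the barrier, counted from the reactant at its lowest located minimum, by 0.1 kcal/mol, which counts as about the same.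

Now the barriers themselves, in the same order of levels. The series starts from a barrier in electronic energy above the reactant at its lowest located minimum at B3LYP-D3(BJ)/def2-SVP in the gas phase that comes to 51.3 kcal/mol. Next stands a barrier in electronic energy above the reactant at its lowest located minimum at B3LYP/def2-SVP//B3LYP-D3(BJ)/def2-SVP in the gas phase that comes to 52.5 kcal/mol. The step then shows a barrier in electronic energy above the reactant at its lowest located minimum at B3LYP/6-31G(d)//B3LYP-D3(BJ)/def2-SVP in the gas phase that comes to 55.8 kcal/mol. The calculation gives a barrier in electronic energy above the reactant at its lowest located minimum at ωB97X-D/def2-SVP//B3LYP-D3(BJ)/def2-SVP in the gas phase that comes to 54.4 kcal/mol. Further on stands a barrier in electronic energy above the reactant at its lowest located minimum at M06-2X/6-311+G(d,p)//B3LYP-D3(BJ)/def2-SVP in the gas phase that comes to 55.7 kcal/mol. The series closes with a barrier in electronic energy above the reactant at its lowest located minimum at PBE0-D3(BJ)/def2-TZVP//B3LYP-D3(BJ)/def2-SVP in the gas phase that comes to 51.2 kcal/mol.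

What remains open is the energy between the two ends of the step, with the ring compound on one side and the new ring compound and dihydrogen on the other. The step as drawn carries a 13.5 kcal/mol reaction energy in electronic energy between the separate, relaxed molecules of the two sides at B3LYP-D3(BJ)/def2-SVP in the gas phase, and next to it stands an 11.9 kcal/mol reaction energy in electronic energy between the separate, relaxed molecules of the two sides at B3LYP/def2-SVP//B3LYP-D3(BJ)/def2-SVP in the gas phase. Then come a 13.5 kcal/mol reaction energy in electronic energy between the separate, relaxed molecules of the two sides at B3LYP/6-31G(d)//B3LYP-D3(BJ)/def2-SVP in the gas phase and a 15.9 kcal/mol reaction energy in electronic energy between the separate, relaxed molecules of the two sides at ωB97X-D/def2-SVP//B3LYP-D3(BJ)/def2-SVP in the gas phase. The series ends with a 14.7 kcal/mol reaction energy in electronic energy between the separate, relaxed molecules of the two sides at M06-2X/6-311+G(d,p)//B3LYP-D3(BJ)/def2-SVP in the gas phase and a 16.4 kcal/mol reaction energy in electronic energy between the separate, relaxed molecules of the two sides at PBE0-D3(BJ)/def2-TZVP//B3LYP-D3(BJ)/def2-SVP in the gas phase.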